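What a forecaster had in hand for this case is easily stated: the two structures, the bonds that change, the level of theory, the medium and the question asked. What it lacked was every number of the calculation; whatever it said about the barrier or the geometry of the saddle point had to come from the drawing. The reaction as drawn is `CC(=O)[C:6]#[N+:3][N-:2]C.CC[C:1]#[CH:5]>>CC[c:1]1[c:6](C(C)=O)[n:3][n:2](C)[cH:5]1`. The step drawn here, read from left to right, is a 1,3-dipolar cycloaddition of a nitrile imine to an alkyne. Partner A is `C[N-:2][N+:3]#[C:6]C(C)=O`, which bears N2, N3 and C6, and partner B is `[CH:5]#[C:1]CC`, which bears C1 and C5.

The drawing settles the connectivity. In partner A, C6 carries an acetyl group and is joined by a triple bond to N3, which bears the positive formal charge. N2, which bears the negative formal charge, also carries a methyl group. In partner B, C1 carries an ethyl group and is joined by a triple bond to C5, the chain end, which bears a hydrogen. In the product these atoms lie in a five-membered ring of C1, C6, N3, N2 and C5, with the acetyl group on C6, the ethyl group on C1 and the methyl group on N2. Two bonds form, C6-C1 and N2-C5, so the carbon bearing the hydrogen ends up bonded to the methylated nitrogen.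

The forecaster reasoned that the dipole was reactive and high in energy. It judged that the climb from the complex of the two partners would reflect the distortion needed to bend the linear dipole and the alkyne. The forecaster thought the carbon terminus the softer end, with the bulk of the frontier orbital coefficient. It inferred that the bond at C6 should run ahead of the bond at N2. The distance at N2-C5 should therefore be the greater of the two at the saddle point. The forecaster judged the step strongly exothermic, and it concluded that the transition state should be early.

What does the calculation make of the two partners? Partner A has the HOMO of partner A at -6.5 eV at B3LYP-D3(BJ)/def2-SVP and the LUMO of partner A at -1.6 eV at B3LYP-D3(BJ)/def2-SVP. Partner B, for its part, has the HOMO of partner B at -7.3 eV at B3LYP-D3(BJ)/def2-SVP and the LUMO of partner B at 1.0 eV at B3LYP-D3(BJ)/def2-SVP. The gap from the HOMO of partner A to the LUMO of partner B at B3LYP-D3(BJ)/def2-SVP, 7.5 eV, is larger than the gap from the HOMO of partner B to the LUMO of partner A at B3LYP-D3(BJ)/def2-SVP, 5.7 eV.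

Next comes the saddle point itself, located with a single imaginary frequency of 314i cm-1. In the calculation, the path has a single stage. How high does that saddle point stand? One convention has to be fixed for the answer: here the level is ωB97M-V/def2-TZVP//B3LYP-D3(BJ)/def2-SVP in the gas phase, energies are told in electronic energy and a barrier is measured from the complex of the two partners, save where something else is named. The calculation gives a 12.8 kcal/mol barrier in electronic energy above the complex of the two partners at ωB97M-V/def2-TZVP//B3LYP-D3(BJ)/def2-SVP in the gas phase. The blind forecast of 12.0 kcal/mol for the barrier in electronic energy above the complex of the two partners at ωB97M-V/def2-TZVP//B3LYP-D3(BJ)/def2-SVP in the gas phase proved 0.8 kcal/mol too low, which counts as a hit. The step as a whole comes to a -110.4 kcal/mol reaction energy in electronic energy between the minima at the two ends of the path at ωB97M-V/def2-TZVP//B3LYP-D3(BJ)/def2-SVP in the gas phase.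

And the geometry at the saddle point? The optimised structure has C6-C1 measuring 2.33 Å at the transition state. The forecast of 2.20 Å for C6-C1 proved 0.13 Å too short, which counts as a hit. The same structure shows N2-C5 measuring 2.46 Å. The forecast of 2.70 Å for N2-C5 proved 0.24 Å too long. The finished ring has C6-C1 measuring 1.43 Å at the product end of the path and N2-C5 measuring 1.37 Å.

For the remaining question one definition is needed: by bond order is meant the Wiberg bond order in the IAO basis, by charge the IAO charge, at B3LYP-D3(BJ)/def2-SVP. The bonds that are forming stand at a bond order of 0.22 for C6-C1 at the transition state and a bond order of 0.17 for N2-C5. The bonds drawn triple in the partners stand at a bond order of 1.96 for C6-N3 and a bond order of 2.64 for C1-C5. On the atoms that meet, the path opens at N2 with -0.23 e on N2 at the reactant end of the path and reaches -0.18 e on N2 at the transition state. At C5 the pair is -0.26 e on C5 at the reactant end of the path and -0.22 e on C5 at the transition state. At C6 it is -0.06 e on C6 at the reactant end of the path and -0.03 e on C6 at the transition state. At C1 it is -0.02 e on C1 at the reactant end of the path and -0.04 e on C1 at the transition state. C6-C1 has made 17% of its change in bond order, and N2-C5 has made 13% of its change in bond order. The two forming bonds have made 15% of their change in bond order on average. On the position of the saddle point along the path, the blind forecast that the transition state would be early holds: the transition state is early.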